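`CC(C)(C)O/[C:1](=[CH:6]/[C:2](C)=[O:9])[CH3:8]`

How does H8 get from C8 to O9 in this molecule, and how high is the climb on the way?

Good question, and the drawing can carry us some distance before any calculation comes in. C1 carries a tert-butoxy group through its oxygen, and it also carries C8, a methyl carbon with three hydrogens, one of which is H8. C1 is double-bonded to C6, which holds one hydrogen and is joined to C2. C2 is a carbonyl carbon: it holds O9 by a double bond and bears a methyl group of its own. So H8 starts at one end of the chain C8, C1, C6, C2, O9 and ends up at the other. Here is the step as drawn, with the reacting atoms labelled: `CC(C)(C)O/[C:1](=[CH:6]/[C:2](C)=[O:9])[CH3:8]>>CC(C)(C)O[C:1](/[CH:6]=[C:2](/C)[OH:9])=[CH2:8]`.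

The step drawn here, read from left to right, is a [1,5] sigmatropic shift of hydrogen from a methyl group, cis to the carbonyl group, to the oxygen of an enone or enal, giving a dienol.

Now compare the two sides of the drawing, bond by bond. H8-O9 forms and H8-C8 breaks. C8-C1 rises to a double bond; C6-C2 rises to a double bond. C1-C6 drops to a single bond; C2-O9 drops to a single bond. The tert-butoxy group stays on C1 and the methyl group stays on C2 on both sides, and C8 is a methylene end on the right, with two hydrogens.

Two conventions come next. Unless something else is named, barriers are counted from the minimum at the reactant end of the path and given in electronic energy, in the gas phase, at B3LYP-D3(BJ)/def2-SVP. Charges are IAO charges and bond orders are Wiberg bond orders in the IAO basis.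

The path runs in one stage.

Where does the transition state lie? The transition state comes at 45% of the stretch of the path in which the bonds change.

How high does it stand? The calculation gives a 26.5 kcal/mol barrier at B3LYP-D3(BJ)/def2-SVP in the gas phase, in electronic energy, above the minimum at the reactant end of the path. Right beside it stands a 28.9 kcal/mol barrier at ωB97M-V/def2-TZVP//B3LYP-D3(BJ)/def2-SVP in the gas phase, in electronic energy, above the minimum at the reactant end of the path.

How far have the changing bonds come at the transition state? Judged by how far the bond changes have come at the transition state, 56% on average (under 40% early, over 60% late), the transition state is central; the per cent of the stretch says where it lies on the way, which is another measure.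

Now look at H8 and its two neighbours, C8 and O9: 45% into the stretch of the path in which the bonds change, the electronic energy at B3LYP-D3(BJ)/def2-SVP in the gas phase stands at 26.5 kcal/mol above the minimum at the reactant end of the path; H8-O9 is 1.22 Å long (bond order 0.44), H8-C8 is 1.42 Å long (0.41).

Then take H8-O9 and H8-C8 once more: 75% into that stretch the energy stands at 19.9 kcal/mol; H8-O9 is 1.00 Å long (bond order 0.72), H8-C8 is 1.78 Å long (0.12).

The path goes on beyond the point at 75% of that stretch: the energy there is still 5.9 kcal/mol above the minimum at the product end of the path. The computed step has a reaction energy of 14.0 kcal/mol at B3LYP-D3(BJ)/def2-SVP in the gas phase, in electronic energy, between the minima at the two ends of the path.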